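`CC[N+:3](=[CH2:5])[O-:6].FC(F)(F)[C:7]#[CH:1]>>CC[N:3]1[CH2:5][CH:1]=[C:7](C(F)(F)F)[O:6]1`

`c1ccc([N+:3](=[CH2:5])[O-:6])cc1.FC(F)(F)[C:7]#[CH:1]>>FC(F)(F)[C:7]1=[CH:1][CH2:5][N:3](c2ccccc2)[O:6]1`

The two reactions drawn here belong to one class: read from left to right, each is a 1,3-dipolar cycloaddition of a nitrone to an alkyne.

The single change between the two reactions sits on N3: the ethyl member carries an ethyl group there, attached through its methylene carbon, and the phenyl member carries a phenyl group, attached through a ring carbon. In each member the nitrone is a three-atom chain in which the methylene carbon C5 stands double-bonded to N3, which bears a formal positive charge, and N3 is single-bonded to O6, which bears a formal negative charge. The partner in both members is one and the same terminal alkyne: C1 carries a hydrogen, and C7 carries a trifluoromethyl group. Two bonds form, as drawn, in both members: the new bond C5-C1 links the methylene end of the nitrone to the hydrogen-bearing alkyne carbon, and the new bond O6-C7 links the oxygen to the carbon with the trifluoromethyl group. No bond breaks in the drawing. C5-N3 drops to a single bond, and C1-C7 drops from a triple to a double bond. The varied group stands on N3, an atom that forms neither of the new bonds and is bonded directly to C5 and O6, each of which does. The products are neutral five-membered rings, running O6, N3, C5, C1, C7, with the double bond between C1 and C7, the trifluoromethyl group on C7 and the ethyl or phenyl group on N3.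

The barriers are given in electronic energy, in the gas phase; one set of geometries, from B3LYP-D3(BJ)/def2-SVP, serves both levels; no lower barrier is named where the two lie within 1.0 kcal/mol; the two barriers have the same kind of zero: the separated molecules. At M06-2X/def2-TZVP one finds a barrier of 9.2 kcal/mol for the ethyl member and of 6.3 kcal/mol for the phenyl member, a gap of 2.9 kcal/mol with the phenyl member as the lower. At ωB97M-V/def2-TZVP the calculation gives 8.6 kcal/mol for the ethyl member and 5.5 kcal/mol for the phenyl member, a gap of 3.1 kcal/mol with the phenyl member as the lower. With the change of level the ethyl member's barrier moves by -0.6 kcal/mol and the phenyl member's by -0.8 kcal/mol; the gap, the phenyl member's barrier less the ethyl member's, goes from -2.9 kcal/mol to -3.1 kcal/mol: a move of 0.2 kcal/mol. Taking the counted pairs of the class together, 292 pairs of 296 reactions, 1.2 kcal/mol is the median size of a barrier's move and 0.2 kcal/mol that of a gap's; eight of ten gaps move by 0.3 kcal/mol or less; among the 196 pairs with a called gap at M06-2X/def2-TZVP the order is the same at ωB97M-V/def2-TZVP for 182, the other way round for none and too close to call for 14; the count takes in this pair too. For a further pair of this class, take the gap at M06-2X/def2-TZVP as the estimate of the gap at ωB97M-V/def2-TZVP, usually to within 0.3 kcal/mol; against a gap's 0.2 kcal/mol, a barrier's own median move is 1.2 kcal/mol: twice as much or more; the 0.3 kcal/mol comes from the spread of the gaps' moves and says nothing of the error of either level. The gap of this pair moves by 0.2 kcal/mol, which lies within the 0.3 kcal/mol that covers eight cases of ten; the phenyl member has the lower barrier at M06-2X/def2-TZVP and at ωB97M-V/def2-TZVP alike: the order holds.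

How often such an estimate holds was counted on some computed cases of the class; for further cases it may hold less often.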